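A: Which bonds have to be made and broken in `Clc1ccc([N:3]=[N+:9]=[N-:6])cc1.C[C:4]#[C:2]Br>>C[c:4]1[n:3](-c2ccc(Cl)cc2)[n:9][n:6][c:2]1Br`, and how high is the barrier for it?

B: The bonds that have to be made are N3-C4 and N6-C2, and the bonds whose order goes down are N9-N6 and C4-C2. As drawn, from left to right, this step is a 1,3-dipolar cycloaddition of an azide to an alkyne. Let us take the two molecules one at a time. The azide is a chain of three nitrogen atoms. N3 is the inner end of that chain and is bonded to a benzene ring, N9 is the middle atom with the formal positive charge, and N6 is the outer end with the formal negative charge. The benzene ring carries a chlorine atom para to N3. The other molecule is a short alkyne, with C4 and C2 joined by the triple bond. C4 bears a methyl group and C2 bears a bromine atom, and neither carbon carries a hydrogen. The two ends of the azide chain are the atoms that take up new partners, and N9 stays in the middle between them. N3-C4 forms, joining the nitrogen that bears the aryl group to the carbon that bears the methyl group. N6-C2 forms, joining the outer nitrogen to the carbon that bears the bromine. As drawn, no bond between these atoms is broken outright. What is new in the product is a triazole, a five-membered ring of N3, N9, N6, C2 and C4, with the former triple bond C4-C2 now a bond of that ring and the formal charges of the azide gone. In this ring N9 and N6 carry no substituent. N3 bears the chlorophenyl group, C4 the methyl group and C2 the bromine atom.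

Counted from the separated molecules; in this class two molecules meet at the saddle point; all at B3LYP-D3(BJ)/def2-SVP, geometries and harmonic frequencies too, as ideal gases at 298.15 K and 1 atm each. A Gibbs free energy of activation adds to the electronic barrier the changes in zero-point energy, thermal enthalpy and, times minus the temperature, entropy. In electronic energy 16.1 kcal/mol, in free energy 28.1 kcal/mol: this reaction's correction comes to +12.0 kcal/mol. Two molecules become one unit at the saddle point, so free motion turns into vibration: the entropy term alone comes to +11.8 kcal/mol. Over 132 counted reactions of the class: a median of +12.4 kcal/mol, +11.5 kcal/mol to +14.1 kcal/mol for four in five; here it lies inside that range. For a further reaction of the class: its electronic barrier plus 12.4 kcal/mol, margin 1.7 kcal/mol: enough in at least four of five counted reactions. Here: 16.1 kcal/mol plus 12.4 kcal/mol makes 28.5 kcal/mol, against 28.1 kcal/mol computed: 0.4 kcal/mol apart, inside the margin.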